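Read the two sides as drawn: `CCC[CH2:1][OH:4].CC(=O)OC[CH:2]=[O:5]>>CCC[CH:1]=[O:4].CC(=O)OC[CH2:2][OH:5]`. On the left, C1 carries a propyl chain, the hydroxyl group made of O4 and H4, and H1 among its hydrogens. In the other molecule, C2 is the carbon of an aldehyde group, double-bonded to O5, and next to it stands a methylene group that bears the oxygen of an ester group.

Which bonds have to change? Comparing the two sides, H1 passes from C1 to C2, and H4 passes from O4 to O5. H1-C1 and O4-H4 break. H1-C2 and H4-O5 form. C1-O4 rises to a double bond, and C2-O5 drops to a single bond.

The step drawn here, read from left to right, is an uncatalysed transfer of two hydrogens from an alcohol to a carbonyl group.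

Where does the geometry of this step come from? The saddle point and the minima on both sides were optimised at B3LYP-D3(BJ)/def2-SVP. Each of the four other levels named here is a single point on those geometries. Two questions remain open. How high is the barrier at each level? And how far does each of those numbers lie from the one at the geometry's own level?

The barrier comes first. Energies are given in electronic energy at B3LYP-D3(BJ)/def2-SVP in the gas phase and a barrier is counted from the separated molecules, unless something else is named. For this saddle point, the calculation gives a 16.5 kcal/mol barrier above the separated molecules, in electronic energy at B3LYP-D3(BJ)/def2-SVP in the gas phase. A single point with a new basis set yields a 21.2 kcal/mol barrier above the separated molecules, in electronic energy at B3LYP-D3(BJ)/def2-TZVP//B3LYP-D3(BJ)/def2-SVP in the gas phase. A second functional, with that basis set, yields an 18.1 kcal/mol barrier above the separated molecules, in electronic energy at PBE0-D3(BJ)/def2-TZVP//B3LYP-D3(BJ)/def2-SVP in the gas phase. A third functional appears with two basis sets. The first of these pairings has a 22.7 kcal/mol barrier above the separated molecules, in electronic energy at M06-2X/6-31G(d)//B3LYP-D3(BJ)/def2-SVP in the gas phase. The second has a 24.3 kcal/mol barrier above the separated molecules, in electronic energy at M06-2X/6-311+G(d,p)//B3LYP-D3(BJ)/def2-SVP in the gas phase.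

What separates the two sides of the step at these levels? Here the relaxed molecules are compared, and the saddle point plays no part. The series opens with a reaction energy that comes to -5.3 kcal/mol between the separate, relaxed molecules of the two sides, in electronic energy at B3LYP-D3(BJ)/def2-SVP in the gas phase. Then comes a reaction energy that comes to -4.5 kcal/mol between the separate, relaxed molecules of the two sides, in electronic energy at B3LYP-D3(BJ)/def2-TZVP//B3LYP-D3(BJ)/def2-SVP in the gas phase. Next stands a reaction energy that comes to -4.6 kcal/mol between the separate, relaxed molecules of the two sides, in electronic energy at PBE0-D3(BJ)/def2-TZVP//B3LYP-D3(BJ)/def2-SVP in the gas phase. The third functional brings a reaction energy that comes to -5.1 kcal/mol between the separate, relaxed molecules of the two sides, in electronic energy at M06-2X/6-31G(d)//B3LYP-D3(BJ)/def2-SVP in the gas phase. Its other basis set brings a reaction energy that comes to -4.2 kcal/mol between the separate, relaxed molecules of the two sides, in electronic energy at M06-2X/6-311+G(d,p)//B3LYP-D3(BJ)/def2-SVP in the gas phase.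

That leaves the second question, which returns to the barrier and takes the levels in the same order. The single point that changes the basis set alone stands at the head of the list. Here, going from B3LYP-D3(BJ)/def2-SVP to B3LYP-D3(BJ)/def2-TZVP//B3LYP-D3(BJ)/def2-SVP, in electronic energy in the gas phase, raises the barrier, counted from the separated molecules, by 4.7 kcal/mol. Now the second functional: going from B3LYP-D3(BJ)/def2-SVP to PBE0-D3(BJ)/def2-TZVP//B3LYP-D3(BJ)/def2-SVP, in electronic energy in the gas phase, raises the barrier, counted from the separated molecules, by 1.6 kcal/mol. For the third functional, going from B3LYP-D3(BJ)/def2-SVP to M06-2X/6-31G(d)//B3LYP-D3(BJ)/def2-SVP, in electronic energy in the gas phase, raises the barrier, counted from the separated molecules, by 6.2 kcal/mol. With its other basis set, going from B3LYP-D3(BJ)/def2-SVP to M06-2X/6-311+G(d,p)//B3LYP-D3(BJ)/def2-SVP, in electronic energy in the gas phase, raises the barrier, counted from the separated molecules, by 7.8 kcal/mol.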